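`[N-:5]=[N+:4]=[O:1].Clc1ccccc1C[C:9]#[CH:8]`

The ring of atoms in which the bonds change has five members, O1, N4, N5, C8 and C9, and it closes in the reaction as drawn: `[N-:5]=[N+:4]=[O:1].Clc1ccccc1C[C:9]#[CH:8]>>Clc1ccccc1C[c:9]1[o:1][n:4][n:5][cH:8]1`. As drawn, from left to right, this step is a 1,3-dipolar cycloaddition of nitrous oxide to an alkyne.

Two molecules stand on the left. One, `[N-:5]=[N+:4]=[O:1]`, is nitrous oxide, an open chain of three atoms with N4 at its centre, drawn with a formal positive charge on N4 and a formal negative charge on the terminal N5; O1 is the other terminus and carries no formal charge. The other, `Clc1ccccc1C[C:9]#[CH:8]`, is a terminal alkyne: C8 carries one hydrogen, and C9 carries a methylene group that links it to a benzene ring with a chlorine ortho to that methylene. One molecule stands on the right, `Clc1ccccc1C[c:9]1[o:1][n:4][n:5][cH:8]1`, a five-membered ring of one oxygen, two nitrogens and two carbons, drawn with no formal charges. The two ends of the chain differ as drawn, and so do the two ends of the alkyne, which gives two ways of pairing them; the drawing takes one. Two bonds form: O1-C9 joins the oxygen terminus to the carbon with the methylene group, and N5-C8 joins the nitrogen terminus to the carbon with the hydrogen. O1-N4, N4-N5 and C9-C8 stand on both sides, drawn as two double bonds and a triple bond on the left and as ring bonds on the right.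

For both reaction energies the reactant side's energy is taken off the product side's: a difference between the separate, relaxed molecules of the two sides; energies, geometries and harmonic frequencies alike come from B3LYP-D3(BJ)/def2-SVP, gas phase; in this class two molecules become one. This step has an electronic reaction energy of -46.4 kcal/mol; with zero-point energy it stands at -42.8 kcal/mol: a correction of +3.6 kcal/mol. Every vibration keeps some energy even at absolute zero, its zero-point energy; one molecule made from two has more vibrations than the two had together. Class aside, over 22,029 computed steps in which two molecules become one, none larger than 28 non-hydrogen atoms, the median correction is +4.5 kcal/mol, four in five from +3.4 kcal/mol to +5.6 kcal/mol; so a step of no known class is estimated by its electronic reaction energy plus 4.5 kcal/mol, with 1.1 kcal/mol as the margin. That margin comes from the classes counted, most of them cycloadditions, and holds less often outside them. The 56 steps counted for this class have their median correction at +3.5 kcal/mol, and four in five of the corrections lie between +3.2 kcal/mol and +3.9 kcal/mol; this step's own correction lies inside that range. The reaction energy with zero-point energy of a further step of this class is estimated by its electronic reaction energy plus 3.5 kcal/mol, the margin being 0.4 kcal/mol, that range's farthest reach from its median; the margins told here describe the correction's spread, not the reaction energy's accuracy. For this step the coarser estimate is -41.9 kcal/mol, the computed value -42.8 kcal/mol: 0.9 kcal/mol away, inside the coarser rule's margin of 1.1 kcal/mol. By the class's rule the estimate is -46.4 kcal/mol plus 3.5 kcal/mol, or -42.9 kcal/mol: a gap of 0.1 kcal/mol to the computed -42.8 kcal/mol, inside that rule's margin of 0.4 kcal/mol; the nearer estimate is the class's.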